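On seeing `C[C:7](O)([CH2:3][OH:9])[NH:8]O` next to `C[C:7](O)([OH:9])[CH2:3][NH:8]O`, the forecaster thought of a plain swap of two groups between neighbouring carbons. The drawn structures say as much. The hydroxyl oxygen O9 sits on the methylene carbon C3, and the hydroxylamino nitrogen N8 sits on C7, the carbon that also carries a methyl group and a second hydroxyl group. In the product the two have changed places. C3-O9 breaks and C7-N8 breaks; C3-N8 forms and C7-O9 forms. No hydrogen moves.

The forecaster pictured both migrating atoms bridging the carbon-carbon bond while all four bonds change. It reasoned that C7 should carry partial positive character more easily than C3, so that C7-N8 would be the more stretched of the two breaking bonds at the top of the path. The forecaster judged that the swap should be roughly thermoneutral, and it inferred that the transition state would be central. An exchange of four bonds in one go should, in the forecaster's view, cost far more than a shift of a single bond, and the barrier was guessed on those grounds.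

Now to the optimised saddle point, where the reacting atoms form a ring of four atoms. The oxygen's old bond starts as C3-O9 measuring 1.40 Å at the reactant end of the path, and the calculation finds C3-O9 measuring 1.80 Å at the transition state. For this bond, the forecast of 2.05 Å for C3-O9 was 0.25 Å too long. The nitrogen's old bond begins as C7-N8 measuring 1.46 Å at the reactant end of the path, and the saddle point has C7-N8 measuring 2.46 Å at the transition state. The forecast of 2.15 Å for C7-N8 was 0.31 Å too short. The two new contacts appear as C3-N8 measuring 2.11 Å and C7-O9 measuring 2.07 Å.

How far has each bond come by then? A word on terms: by bond order is meant the Wiberg bond order in the IAO basis, by charge the IAO charge, at B3LYP-D3(BJ)/def2-SVP. Of the breaking pair, C7-N8 has covered 86% of the way to its product bond order at the transition state, while C3-O9 has covered 53% of the way to its product bond order. Of the forming pair, C3-N8 has covered 33% of the way to its product bond order, and C7-O9 has covered 24% of the way to its product bond order. Over the whole set, the four forming and breaking bonds have made 49% of their change in bond order on average. On where the saddle point lies: the blind forecast that the transition state would be central holds: the saddle point is central.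

The vibration that carries the molecule over the top is a single imaginary frequency of 777i cm-1. Within that motion, of the stretching of the four forming and breaking bonds in the imaginary mode, C3-O9 makes up 45%, and of the stretching of the four forming and breaking bonds in the imaginary mode, C3-N8 makes up 41%.

What remains is the cost. For the energies, the level is ωB97M-V/def2-TZVP//B3LYP-D3(BJ)/def2-SVP in the gas phase and the energies are given in electronic energy, unless something else is named; a barrier is counted from the minimum at the reactant end of the path. The two ends of the path are separated by a reaction energy of -1.1 kcal/mol in electronic energy between the minima at the two ends of the path at ωB97M-V/def2-TZVP//B3LYP-D3(BJ)/def2-SVP in the gas phase. The climb comes out as a 92.7 kcal/mol barrier in electronic energy above the minimum at the reactant end of the path at ωB97M-V/def2-TZVP//B3LYP-D3(BJ)/def2-SVP in the gas phase. Against that value, the blind forecast of 62.0 kcal/mol for the barrier in electronic energy above the minimum at the reactant end of the path at ωB97M-V/def2-TZVP//B3LYP-D3(BJ)/def2-SVP in the gas phase was 30.7 kcal/mol too low.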